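Let me begin with what the forecaster could see, and what not. It saw the two drawn structures, the list of bonds that change, the level and the medium; it saw nothing that the calculation gives. You have the same pictures before you: the reactant is `C([CH:2]=[CH2:6])[CH:5]1C[CH:7]1[NH2:9]` and the product is `[H]/[N:9]=[CH:7]/C[CH:5]1C[CH:2]1[CH3:6]`.

What can you read off them? In the reactant, H9 sits on the amine nitrogen N9, and N9 sits on C7, one corner of a three-membered ring. C5 is another corner of that ring, and a methylene group joins C5 to the alkene carbon C2, whose partner C6 is the terminal carbon. In the product, the former H9 sits on C6, which has become a methyl group. The C6-H9 bond forms and the N9-H9 bond breaks. The C5-C2 bond forms, so a new three-membered ring closes on C5, C2 and the methylene group between them. The C5-C7 bond breaks, so the old ring opens. C7-N9 rises to a double bond, and C2-C6 drops to a single bond. Count the reacting atoms, H9, N9, C7, C5, C2 and C6, and you find a ring of six at the transition state.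

How did the reasoning go from there? The forecaster pictured a cyclic shift of hydrogen in which the ring bond would supply the electrons that a double bond supplies in an ene reaction. The forecaster reasoned that the bookkeeping was close to balanced, with one small ring traded for another. It reasoned that an opening ring and a moving hydrogen would have to be engaged at once, so the barrier should be raised by that. The forecaster thought that the compact cyclic array and the lone pair on nitrogen would temper the cost. The new carbon-carbon contact was expected to be still long at the transition state. The hydrogen was expected to sit between nitrogen and carbon. Because the thermochemistry looked balanced to it, the forecaster concluded that the transition state should be central.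

Now the calculation, geometry before energy. The saddle point shows C6-H9 at 1.30 Å and C5-C2 at 2.14 Å and N9-H9 at 1.49 Å and C5-C7 at 1.83 Å at the transition state. How far has each bond changed there? A word on the measure: the bond orders are of Wiberg's kind, in the IAO basis and the charges are IAO charges, at B3LYP-D3(BJ)/def2-SVP on the data set's geometries. On the two bonds to hydrogen: C6-H9 stands at 59% of its change in bond order at the transition state, and N9-H9 stands at 61% of its change in bond order. On the two bonds at C5: C5-C2 stands at 31% of its change in bond order, and C5-C7 stands at 40% of its change in bond order. On the average: the four forming and breaking bonds have made 48% of their change in bond order on average.

How high is the saddle point? A convention comes before any energy: energies are given in electronic energy at B3LYP-D3/TZVP in the gas phase, unless something else is named, and a barrier is counted from the reactant as the data set optimised it on its own. The RGD1 data set reports no path followed from this saddle point at a DFT level; it assigned the saddle point to this reaction with a trained classifier; the energies, at B3LYP-D3/TZVP, are the set's own, and the bond orders and charges are ours, at B3LYP-D3(BJ)/def2-SVP on the set's geometries. The calculation gives a barrier in electronic energy at B3LYP-D3/TZVP in the gas phase (above the reactant as the data set optimised it on its own) that comes to 66.3 kcal/mol. For the two sides it gives a reaction energy in electronic energy at B3LYP-D3/TZVP in the gas phase (between the molecules of the two sides, each as the data set optimised it on its own) that comes to -9.3 kcal/mol. At this level, the calculation puts the reaction further downhill than the near balance that was forecast. For the way back it gives a reverse barrier of 75.6 kcal/mol in electronic energy at B3LYP-D3/TZVP in the gas phase (above the product as the data set optimised it on its own).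

Now go through the items one by one. On the bond to hydrogen: the blind forecast of 1.40 Å for C6-H9 at the transition state came out 0.10 Å too long, which counts as a hit. On the new ring bond: the forecast of 2.20 Å for C5-C2 came out 0.06 Å too long, which counts as a hit. On the look of the transition state: the blind forecast that the transition state would be central holds: this is a central transition state. On the barrier: the blind forecast of 37.0 kcal/mol for the barrier in electronic energy at B3LYP-D3/TZVP in the gas phase (above the reactant as the data set optimised it on its own) came out 29.3 kcal/mol too low.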